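Let us look at a ring today, though the reactant has none drawn in it. Count with me through `C[C@@H:8]([O:4][CH:6]=[CH2:5])[CH:1]=[CH2:7]`: C8, O4, C6, C5, and on the other arm of C8, C1 and C7. That makes six atoms, and all the bonds that change lie among them. In the transition state these six reacting atoms form a ring, and its shape is a chair.

What does the product ask of this ring? Compare with `C/[CH:8]=[CH:1]/[CH2:7][CH2:5][CH:6]=[O:4]`. The two methylene ends, C5 and C7, are unconnected in the reactant and joined in the product, so C5-C7 forms. O4 and C8 are joined in the reactant and apart in the product, so O4-C8 breaks. The other four bonds of the ring change their order. C6-O4 rises to a double bond, and you can see the aldehyde at that end of the product. C8-C1 rises to a double bond as well, with the methyl group still on C8. C5-C6 drops to a single bond, and C1-C7 drops to a single bond. Six bonds change among six atoms, and the whole reaction is `C[C@@H:8]([O:4][CH:6]=[CH2:5])[CH:1]=[CH2:7]>>C/[CH:8]=[CH:1]/[CH2:7][CH2:5][CH:6]=[O:4]`.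

Now the open questions. Do all these changes come in a single sweep, or does the path pause somewhere? Where on the path does the top of the hill lie? How high is it? And how far has each of the two sigma bonds come at the top?

We need two conventions, and then we walk. On the bonds, by bond order is meant the Wiberg bond order in the IAO basis. On the energies, unless something else is named, an energy here is an electronic energy at B3LYP-D3(BJ)/def2-SVP in the gas phase, and a barrier is counted from the minimum at the reactant end of the path.

Start at the reactant end and watch the two methylene ends and the link from oxygen to C8. The calculation gives this much: 4% into the stretch of the path in which the bonds change, the electronic energy at B3LYP-D3(BJ)/def2-SVP in the gas phase stands at 11.9 kcal/mol above the minimum at the reactant end of the path; C5-C7 is 2.72 Å long (bond order 0.05), O4-C8 is 1.50 Å long (0.85).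

How does the path go on from there? According to the calculation, along the path the bonds change in one stage. So you need look for one summit only. Where is it? The calculation finds that the transition state comes at 41% of the stretch of the path in which the bonds change, and judged by how far the bond changes have come, the transition state is central.

Next, the two sigma bonds at that summit. Which of them has come further there? In the calculated structure, at the transition state, C5-C7 is less advanced than O4-C8. You can also ask of each bond where on the path it reaches its midpoint. The calculation says that O4-C8 is half changed at 38% of the stretch of the path in which the bonds change, and that C5-C7 is half changed at 57% of that stretch.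

How high is the summit? For the path we are walking, the calculation gives a barrier of 24.6 kcal/mol in electronic energy above the minimum at the reactant end of the path at B3LYP-D3(BJ)/def2-SVP in the gas phase. A second energy evaluated on the same geometries gives a barrier of 30.3 kcal/mol in electronic energy above the minimum at the reactant end of the path at ωB97M-V/def2-TZVP//B3LYP-D3(BJ)/def2-SVP in the gas phase.

Now walk to the other end of the stretch and look once again at the same two pairs of atoms, C5 with C7 and O4 with C8. There the calculation shows the following state of the molecule: 97% into the stretch of the path in which the bonds change, the electronic energy at B3LYP-D3(BJ)/def2-SVP in the gas phase stands at -3.8 kcal/mol above the minimum at the reactant end of the path; C5-C7 is 1.65 Å long (bond order 0.91), O4-C8 is 2.40 Å long (0.04).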